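Two molecules, and two ways to join them. I start from the same structures on both paths: `CCC[C:5]#[N+:7][S-:4]` and `c1csc([C:2]#[CH:9])c1`. I read the three-atom chain in `CCC[C:5]#[N+:7][S-:4]`. A propyl chain sits on C5, C5 is triply bonded to N7, and N7 is bonded to S4. N7 carries the formal plus charge, S4 the formal minus charge. The reactive ends of this chain are C5 and S4.

Now `[CH:9]#[C:2]c1cccs1`. Its triple bond is C2-C9. C2 carries the thiophene ring, and that makes it the substituted carbon. C9 carries a hydrogen. Two ends meet two ends, and a new five-membered ring closes, with sulfur and nitrogen as neighbours. Nothing leaves: every atom of both partners ends up in the product.

There are exactly two ways to pair the ends, and I write both down. On the substituted carbon at carbon path, C5-C2 forms and S4-C9 forms. That gives `CCC[c:5]1[n:7][s:4][cH:9][c:2]1-c1cccs1`, with the thiophene ring on the carbon bonded to the propyl-bearing carbon. On the substituted carbon at sulfur path, C5-C9 forms and S4-C2 forms. That gives `CCCc1cc(-c2cccs2)sn1`, with the thiophene ring on the carbon bonded to sulfur. So two bonds form in each path, and the difference lies in which alkyne carbon meets sulfur. The two triple bonds of the drawn partners end up inside the new ring on both paths.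

What is open? How far has each new bond come at each transition state? How high is each barrier? Where do the two transition states differ in charge? I take these in turn.

Bonds come next, and charges after them, so I fix the terms. Charges are IAO charges and bond orders are Wiberg bond orders in the IAO basis, at B3LYP-D3(BJ)/def2-SVP.

I follow the substituted carbon at carbon path to its saddle point. C5-C2 has made 18% of its change in bond order at the transition state of the substituted carbon at carbon path, and S4-C9 has made 25% of its change in bond order.

Now the other pairing, with S4 meeting C2. C5-C9 has made 19% of its change in bond order at the transition state of the substituted carbon at sulfur path, and S4-C2 has made 15% of its change in bond order.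

Where do these saddle points sit along their paths? The transition state is early in both paths.

I turn to energies. What follows is electronic energy at ωB97M-V/def2-TZVP on geometries from B3LYP-D3(BJ)/def2-SVP in the gas phase wherever nothing else is named, with each barrier counted from the complex of the two partners.

How high is each saddle point, then? From the substituted carbon at carbon path to the substituted carbon at sulfur path the barrier in electronic energy above the complex of the two partners at ωB97M-V/def2-TZVP//B3LYP-D3(BJ)/def2-SVP in the gas phase goes up by 1.2 kcal/mol, from 18.2 kcal/mol to 19.4 kcal/mol.

Some of the levels tried name the other path. I keep the level beside the verdict: at ωB97M-V/def2-TZVP, the substituted carbon at carbon path is favoured over the substituted carbon at sulfur path, of the paths computed.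

What about the two products? The reaction energy in electronic energy between the minima at the two ends of the path at ωB97M-V/def2-TZVP//B3LYP-D3(BJ)/def2-SVP in the gas phase on the substituted carbon at carbon path, -76.6 kcal/mol, and that on the substituted carbon at sulfur path, -77.1 kcal/mol, are about the same.

The functional behind the geometries has its own pair of numbers, and I set them down one at a time. The calculation gives a barrier on the substituted carbon at carbon path of 15.2 kcal/mol in electronic energy above the complex of the two partners at B3LYP-D3(BJ)/def2-SVP in the gas phase. Beside it stands a barrier on the substituted carbon at sulfur path of 15.9 kcal/mol in electronic energy above the complex of the two partners at B3LYP-D3(BJ)/def2-SVP in the gas phase.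

What differs at the two saddle points? I walk round the forming ring, atom by atom. I begin with C5: the charge on C5 at the transition state of the substituted carbon at carbon path, 0.14 e, and that at the transition state of the substituted carbon at sulfur path, 0.12 e, are about the same.

The alkyne carbons come next. The substituted carbon at carbon path shows -0.10 e on C2 at the transition state of the substituted carbon at carbon path and -0.19 e on C9. The substituted carbon at sulfur path shows -0.25 e on C9 at the transition state of the substituted carbon at sulfur path and -0.02 e on C2.

Then S4, the atom drawn with the formal minus charge: the charge on S4 at the transition state of the substituted carbon at carbon path, 0.05 e, is more positive than that at the transition state of the substituted carbon at sulfur path, -0.02 e.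

Does the charge on S4 at the transition state go along with the barrier?

In this pair the lower barrier in electronic energy above the complex of the two partners at ωB97M-V/def2-TZVP//B3LYP-D3(BJ)/def2-SVP in the gas phase goes with the more positive charge on S4 at the transition state.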